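Start with the bonds, by their labels: which ones have to be made and broken in `N#C[C:3]1=[CH:5][CH:7]=[CH:6]C1.N#C[C:1]#[C:8]C#N>>N#C[C@@:3]12C[C@@H:6]([CH:7]=[CH:5]1)[C:8](C#N)=[C:1]2C#N`? As drawn, from left to right, this step is a Diels-Alder reaction with an alkyne as the dienophile. Two bonds form, C3-C1 and C6-C8, and no bond breaks outright; every other change is a change of bond order. What are the two molecules? The first is a cyclopentadiene, a five-membered carbon ring. Walk round it with me. C3 carries a cyano group and is double-bonded to C5. C5 is joined by a single bond to C7, and C7 is double-bonded to C6. C6 is bonded to a methylene carbon, which closes the ring back to C3. C5, C7 and C6 each carry one hydrogen. The second molecule is an alkyne: C1 is triple-bonded to C8, and each of these two carbons carries a cyano group. What happens to the bonds between the reacting atoms? C3-C5 drops to a single bond, and C7-C6 drops to a single bond. C5-C7 rises to a double bond. C1-C8 drops to a double bond. Where do you find the reacting atoms at the saddle point? There C3, C5, C7, C6, C8 and C1 form a ring of six atoms. And what is new in the product? You now have a bicyclic skeleton in which the methylene carbon bridges C3 and C6. C3 bears a cyano group and no hydrogen, C6 keeps its hydrogen, and C1 and C8 each bear a cyano group on their new double bond. Geometries from B3LYP-D3(BJ)/def2-SVP; on them electronic energies in the gas phase, barriers from the separated molecules. The barrier of this step: 21.8 kcal/mol at B3LYP/def2-SVP; 12.3 kcal/mol at B3LYP-D3(BJ)/def2-SVP; the move, -9.5 kcal/mol. In its class, 78 steps computed alike, the same change comes to -8.5 kcal/mol in the median and to between -9.8 kcal/mol and -7.3 kcal/mol in eight of ten: this step lies inside that span. Add the class's median to a barrier at B3LYP/def2-SVP: in eight of ten or more of these steps the sum lay within 1.3 kcal/mol of the barrier at B3LYP-D3(BJ)/def2-SVP; on a next step of the class allow for as much. On this step itself 21.8 kcal/mol with the median added gives 13.3 kcal/mol, 1.0 kcal/mol from the 12.3 kcal/mol at B3LYP-D3(BJ)/def2-SVP: within that allowance; with nothing added the two barriers lie 9.5 kcal/mol apart; this step is itself among the 78 steps counted.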